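In `[CH:5]#[N+:8][S-:2].C[C:1](C)=[N:9]CC#N>>C[C:1]1(C)[CH:5]=[N:8][S:2][N:9]1CC#N`, one hydrogen sits on C5 of the first molecule, two methyl groups sit on C1 of the second, and N9 of the second carries a cyanomethyl group, a methylene group capped by a cyano group. As drawn, from left to right, this step is a 1,3-dipolar cycloaddition of a nitrile sulfide to an imine. This way round is one of two ways in which these two partners could add; calculation alone does not settle which way such partners take in an experiment. The first reactant, `[CH:5]#[N+:8][S-:2]`, is a chain of three non-hydrogen atoms: C5 is triply bonded to N8, which bears a positive formal charge, and S2 at the other end bears a negative one. The second reactant, `C[C:1](C)=[N:9]CC#N`, is an imine with a double bond C1-N9. The product side holds one molecule, `C[C:1]1(C)[CH:5]=[N:8][S:2][N:9]1CC#N`, with a five-membered ring made up of C1, C5, N8, S2 and N9. Two bonds form: C5-C1 links the carbon end of the chain to the imine carbon, and S2-N9 links the sulfur end to the imine nitrogen. C5-N8 is a double bond on the product side, and C1-N9 drops to a single bond. Neither formal charge of the first reactant remains in the product. The two reaction energies told here are taken between the separate, relaxed molecules of the two sides, as the product side's energy less the reactant side's; everything here is at B3LYP-D3(BJ)/def2-SVP in the gas phase, the geometries and harmonic frequencies too; in this class two molecules become one. This step's reaction energy: -28.2 kcal/mol in electronic energy, -23.5 kcal/mol with zero-point energy; the correction is +4.7 kcal/mol. The correction is a change in zero-point energy, the energy that every vibration keeps even at absolute zero: where two molecules join, part of their translation and rotation turns into new vibrations, which add to the product side's zero-point energy. Leaving the class aside and counting all 22,029 computed steps in which two molecules become one, none larger than 28 non-hydrogen atoms, the median correction is +4.5 kcal/mol, four in five from +3.4 kcal/mol to +5.6 kcal/mol; where no class is known, add 4.5 kcal/mol to the electronic reaction energy and keep a margin of 1.1 kcal/mol. That margin comes from the classes counted, most of them cycloadditions, and holds less often outside them. Narrowed to this class (69 counted steps) the median correction is +3.9 kcal/mol and four in five fall between +3.4 kcal/mol and +4.7 kcal/mol; this step's own correction lies at the upper end of that range. For a further step of the class: add 3.9 kcal/mol to its electronic reaction energy to obtain the one with zero-point energy; margin 0.8 kcal/mol, as far as that range reaches from the median; a margin here is on the correction alone, not on the reaction energy's own accuracy. Here the rule by the count of molecules yields -23.7 kcal/mol and the calculation -23.5 kcal/mol: a gap of 0.2 kcal/mol, inside that rule's margin of 1.1 kcal/mol. With the class known, -28.2 kcal/mol plus 3.9 kcal/mol comes to -24.3 kcal/mol, which leaves 0.8 kcal/mol to the computed -23.5 kcal/mol, inside the class's margin of 0.8 kcal/mol; on this step the rule by the count of molecules is the closer of the two.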